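`CC(=O)[C:8]#[N+:2][O-:1].c1cc([CH:5]=[CH2:6])co1`

Start with the bonds, as you always do when a new step is put before you. C8-C5 forms and O1-C6 forms, and that is the list of new bonds. Which molecules bring these atoms? The first is `CC(=O)[C:8]#[N+:2][O-:1]`, which carries an acetyl group on C8, a formal positive charge on N2 and a formal negative charge on O1. The second is `c1cc([CH:5]=[CH2:6])co1`, a furan ring bearing a vinyl group made of C5 and C6. Where does the furan ring end up? In the product `CC(=O)[C:8]1=[N:2][O:1][CH2:6][C@@H:5]1c1ccoc1` it stands on C5, next to C8. C8-N2 drops to a double bond, and C5-C6 drops to a single bond. At the saddle point the reacting atoms form a ring of five atoms. The geometries, those of the saddle point and of the minima on both sides, were optimised at B3LYP-D3(BJ)/def2-SVP; each further level is a single point on them.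

Now you have the questions. How high is the barrier at the geometry's own level? What do the other levels give for it? By how much does each differ?

A convention comes before any energy: unless something else is named, an energy here is an electronic energy at B3LYP-D3(BJ)/def2-SVP in the gas phase, and a barrier is counted from the separated molecules.

For the barriers you can take all four levels in one go: on the geometries optimised at B3LYP-D3(BJ)/def2-SVP, the saddle point's and those of the minima on both sides, the barrier in electronic energy above the separated molecules in the gas phase comes to 6.0 kcal/mol at B3LYP-D3(BJ)/def2-SVP, 4.3 kcal/mol at B3LYP-D3(BJ)/6-31G(d), 6.4 kcal/mol at PBE0-D3(BJ)/def2-SVP and 12.7 kcal/mol at ωB97X-D/def2-TZVP.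

Next come the reaction energies, level by level. At the geometry's own level the calculation finds a reaction energy of -43.6 kcal/mol in electronic energy between the separate, relaxed molecules of the two sides at B3LYP-D3(BJ)/def2-SVP in the gas phase. With the other basis set you get a reaction energy of -47.4 kcal/mol in electronic energy between the separate, relaxed molecules of the two sides at B3LYP-D3(BJ)/6-31G(d)//B3LYP-D3(BJ)/def2-SVP in the gas phase. The next level yields a reaction energy of -50.5 kcal/mol in electronic energy between the separate, relaxed molecules of the two sides at PBE0-D3(BJ)/def2-SVP//B3LYP-D3(BJ)/def2-SVP in the gas phase. The remaining level has a reaction energy of -46.3 kcal/mol in electronic energy between the separate, relaxed molecules of the two sides at ωB97X-D/def2-TZVP//B3LYP-D3(BJ)/def2-SVP in the gas phase.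

What about the shifts of the barrier? Keep the same order of levels. Set against B3LYP-D3(BJ)/def2-SVP, B3LYP-D3(BJ)/6-31G(d)//B3LYP-D3(BJ)/def2-SVP lowers the barrier, counted from the separated molecules, by 1.8 kcal/mol, both in electronic energy in the gas phase. Set against B3LYP-D3(BJ)/def2-SVP, PBE0-D3(BJ)/def2-SVP//B3LYP-D3(BJ)/def2-SVP moves the barrier, counted from the separated molecules, by 0.3 kcal/mol, which counts as about the same, both in electronic energy in the gas phase. Set against B3LYP-D3(BJ)/def2-SVP, ωB97X-D/def2-TZVP//B3LYP-D3(BJ)/def2-SVP raises the barrier, counted from the separated molecules, by 6.7 kcal/mol, both in electronic energy in the gas phase.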